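`CC(=O)[CH:5]=[N+:1]=[N-:6].CC/[CH:9]=[CH:4]/C=O`

An acetyl group sits on C5 of the diazo compound `CC(=O)[CH:5]=[N+:1]=[N-:6]`; C5 also carries one hydrogen and is double-bonded to the central nitrogen N1, which bears the formal plus charge, while the terminal nitrogen N6 bears the formal minus charge. The partner `CC/[CH:9]=[CH:4]/C=O` is an unsaturated aldehyde: its formyl group sits on C4, an ethyl group sits on C9, the other carbon of the double bond, and each of these two carbons carries one hydrogen. The right side of the drawing is a single molecule, `CC[C@@H:9]1[C@H:5](C(C)=O)[N:1]=[N:6][C@H:4]1C=O`. The step drawn here, read from left to right, is a 1,3-dipolar cycloaddition of a diazo compound to an alkene.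

Two new bonds appear on the product side. C5-C9 forms between the carbon bearing the acetyl group and the carbon bearing the ethyl group, and N6-C4 forms between the terminal nitrogen and the carbon bearing the formyl group. C5-N1 drops to a single bond, and C9-C4 drops to a single bond. The product is a five-membered ring of three carbons and two nitrogens, with a double bond between the nitrogens and neither formal charge left. C4, C5 and C9 are drawn as stereocentres in the product.

The energies are electronic, in the gas phase; a reaction energy is the difference between the separate, relaxed molecules of the two sides; one set of geometries, optimised at B3LYP-D3(BJ)/def2-SVP, serves both levels. The reaction energy of this step is -19.2 kcal/mol at B3LYP-D3(BJ)/def2-SVP, -25.7 kcal/mol at ωB97M-V/def2-TZVP: a shift of -6.5 kcal/mol. For this class (719 counted steps), the same change of level shifts the reaction energy by -5.9 kcal/mol in the median, by -7.4 kcal/mol to -4.4 kcal/mol in eight of ten; this step is among those counted and lies inside that span. On a further step of the class, its reaction energy at B3LYP-D3(BJ)/def2-SVP less 5.9 kcal/mol stands for the one at ωB97M-V/def2-TZVP, usually to within 1.5 kcal/mol, that span's farthest reach from its median; such a margin covers the move from one level to the other and says nothing of the error left at the second. On this step: -19.2 kcal/mol less 5.9 kcal/mol gives -25.1 kcal/mol; at ωB97M-V/def2-TZVP the calculation gives -25.7 kcal/mol, a gap of 0.6 kcal/mol, inside the margin.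

How often such an estimate holds was counted on some computed cases of the class; for further cases it may hold less often.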